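Question: for the ring-forming addition of `[CH:8]#[N+:6][CH2-:1]` to `[CH2:4]=[C:5](C)NC(C)=O`, how does the computed barrier differ among the levels applied to it?

Two bonds have to be made, and the drawn structures show none that has to be broken outright. C8-C5 forms between the terminal methine carbon of the three-atom partner and the substituted carbon of the alkene. C1-C4 forms between the anionic methylene carbon and the unsubstituted methylene end of the alkene. The alkene bond C5-C4 drops to a single bond, and the triple bond C8-N6 drops to a double bond. With labels, the whole change is `[CH:8]#[N+:6][CH2-:1].CC(=O)N[C:5](C)=[CH2:4]>>CC(=O)N[C@@:5]1(C)[CH:8]=[N:6][CH2:1][CH2:4]1`.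

C8 and C1 are both joined to N6, and C5 is joined to C4, so making the two new bonds closes a ring. The product `CC(=O)N[C@@:5]1(C)[CH:8]=[N:6][CH2:1][CH2:4]1` holds a five-membered ring built of C5, C8, N6, C1 and C4. In it C5 carries four different neighbours: the methyl group, the nitrogen of the acetamide group, C8 and C4. The formal charges drawn on N6 and C1 in the reactant are absent from the product.

The saddle point and the minima on both sides of it were optimised at B3LYP-D3(BJ)/def2-SVP in the gas phase. Each further level is a single point on those same structures. Two things are open. What does leaving the level of the geometries do to the barrier? How high is the barrier at each level?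

As a convention for what comes next, energies are given in electronic energy at B3LYP-D3(BJ)/def2-SVP in the gas phase, unless something else is named, and a barrier is counted from the separated molecules.

The shifts come ahead of the barriers, and the two other levels are taken by basis set, starting with the basis set of the geometries. On the same structures, going from B3LYP-D3(BJ)/def2-SVP to ωB97X-D/def2-SVP//B3LYP-D3(BJ)/def2-SVP, in electronic energy in the gas phase, raises the barrier, counted from the separated molecules, by 2.5 kcal/mol. With the other basis set, going from B3LYP-D3(BJ)/def2-SVP to ωB97X-D/6-311+G(d,p)//B3LYP-D3(BJ)/def2-SVP, in electronic energy in the gas phase, raises the barrier, counted from the separated molecules, by 2.2 kcal/mol.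

Now the barriers themselves, in the same order of levels. At the level of the geometries the addition has a 6.9 kcal/mol barrier in electronic energy above the separated molecules at B3LYP-D3(BJ)/def2-SVP in the gas phase. The single points then yield a 9.4 kcal/mol barrier in electronic energy above the separated molecules at ωB97X-D/def2-SVP//B3LYP-D3(BJ)/def2-SVP in the gas phase. The remaining single points yield a 9.1 kcal/mol barrier in electronic energy above the separated molecules at ωB97X-D/6-311+G(d,p)//B3LYP-D3(BJ)/def2-SVP in the gas phase.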